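`CC(C)(C)/[CH:3]=[CH:8]/[CH2:2][O:1][C:9](C(Cl)(Cl)Cl)=[NH:6]`

A tert-butyl group sits on C3 and a trichloromethyl group sits on C9, and both stay in place from one side of the reaction to the other: `CC(C)(C)/[CH:3]=[CH:8]/[CH2:2][O:1][C:9](C(Cl)(Cl)Cl)=[NH:6]>>CC(C)(C)[C@H:3]([CH:8]=[CH2:2])[NH:6][C:9](C(Cl)(Cl)Cl)=[O:1]`. The tert-butyl group is joined to C3 through a carbon that holds three methyl groups and no hydrogen. The trichloromethyl group is joined to C9 through a carbon that holds three chlorine atoms. The starting material, `CC(C)(C)/[CH:3]=[CH:8]/[CH2:2][O:1][C:9](=[NH:6])C(Cl)(Cl)Cl`, reads along its chain like this: C3 carries the tert-butyl group and one hydrogen and is double-bonded to C8. C8 carries one hydrogen and is single-bonded to C2, a methylene carbon with two hydrogens. C2 is bonded to O1, O1 is bonded to C9, and C9 is double-bonded to N6, which carries one hydrogen. The product is `C=C[C@H](NC(=O)C(Cl)(Cl)Cl)C(C)(C)C`. As drawn, from left to right, this step is a [3,3]-sigmatropic rearrangement of an allylic imidate to an amide (the Overman type).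

Nothing enters and nothing leaves, so every atom of the starting material is found again in the product. The new bond N6-C3 forms, and O1-C2 breaks. On the three-carbon stretch, C2-C8 rises to a double bond and C8-C3 drops to a single bond. On the other stretch, C9-O1 rises to a double bond and N6-C9 drops to a single bond. Oxygen and nitrogen thus swap roles on C9: it starts with a single bond to oxygen and a double bond to nitrogen, and it ends with a double bond to oxygen and a single bond to nitrogen. The N-H bond stays in place, and N6 keeps its one hydrogen.

The substituted end of the three-carbon stretch is the one that takes up the nitrogen: N6 lands on C3, the carbon that bears the tert-butyl group. The end that gives up the oxygen, C2, carries only hydrogens and becomes the methylene end of a vinyl group. In the product C3 bears four different groups: hydrogen, the tert-butyl group, the amide nitrogen and that vinyl group. It is drawn as a stereocentre. At the saddle point N6, C3, C8, C2, O1 and C9 form a ring of six atoms, in the shape of a chair.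

A bond's progress is the share made of its change in Wiberg bond order from end to end of the path; the energies, electronic, in the gas phase, at B3LYP-D3(BJ)/def2-SVP, count from the minimum at the reactant end of the path. This step's barrier is 28.3 kcal/mol and its reaction energy -17.0 kcal/mol. At the saddle point N6-C3 measures 2.26 Å (bond order 0.27) and O1-C2 measures 2.00 Å (bond order 0.35). The 90 steps of its class, computed alike, have a median of 45% for how far the two forming and breaking bonds have come at the saddle point, and eight of ten lie between 43% and 48%; here it is 45% on the mean: this step lies inside that span. Up to a reaction energy of -19.1 kcal/mol, their median, these steps make up the more downhill half, with saddle points at a median of 45%; the other half at 46%: within a point of each other: in this class the two halves do not part; this step is of the less downhill half. Beside two other classes computed alike, from the most downhill on, each with its median reaction energy and the median of how far the bonds have come at its saddle points: a 1,3-dipolar cycloaddition of a diazo compound to an alkyne, 233 steps: -44.0 kcal/mol, 27%; this step's class, 90 steps: -19.1 kcal/mol, 45%; a loss of dihydrogen from a five-membered ring (a 1,4-elimination across the ring), 128 steps: +10.1 kcal/mol, 47%. Of every 100 steps of this step's class 0 have the bond in N6-C3's place further along at the saddle point, 92 the one in O1-C2's place, and in 8 the two are level or no call can be made; in this step O1-C2 is the further along. A next step of this step's class has 3 points to allow for around the class's median: eight of ten or more of its steps keep within that.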